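Notes to self on a forecast set against its calculation. What the forecaster had in front of it: the drawn structures, the list of bonds that change, the level and the medium. What it lacked: any number of the calculation. The whole step is `C[CH:5](C)[CH:9](O)[CH2:4]C[C:1](N)=[CH2:8]>>C[C:5](C)=[CH:9]O.N[C:1]1([CH3:8])C[CH2:4]1`.

Reading the drawing myself. The reactant `C[CH:5](C)[CH:9](O)[CH2:4]C[C:1](N)=[CH2:8]` is an open chain. C5 carries two methyl groups and the hydrogen H5, and it is bonded to C9, which bears the hydroxyl group. C9 is bonded to the methylene carbon C4, and one further methylene group links C4 to C1. C1 bears the amino group and is double-bonded to the terminal carbon C8. On the product side there are two molecules, `C[C:5](C)=[CH:9]O` and `N[C:1]1([CH3:8])C[CH2:4]1`. Bond by bond: C8-H5 forms, C1-C4 forms, H5-C5 breaks, C4-C9 breaks. C5-C9 rises to a double bond in the first product. C1-C8 drops to a single bond in the second product. That second product holds a ring of three carbon atoms, closed by the new bond from C1 to C4. At the saddle point the reacting atoms form a ring of six atoms.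

Now the forecaster's line of thought, kept short. The forecaster reasoned that the amino group would make C8 a willing taker of the hydrogen and would steady positive character at C1. It thought that the hydroxyl group on C9 would help the new double bond, and that the two methyl groups would make the bond from C5 to H5 a weak one. The forecaster judged that this help should be limited. It reasoned that closing a three-membered ring should cost energy, and that swapping an ordinary carbon-carbon single bond for the ring bond and an enol should make the products the costlier side. From that cost the forecaster concluded that the barrier should be high. The forecaster argued that the ring's cost would show up only as C1 and C4 approach, so the transition state should look like the products. It therefore expected a late transition state, with C4-C9 already well stretched and H5 more than evenly shared toward C8.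

The energies are electronic energies at B3LYP-D3/TZVP in the gas phase, each side as the set optimised it, each molecule on its own: the energies and the saddle point come from the RGD1 data set, which assigned the saddle point to this reaction with a trained classifier and reports no path followed from it at a DFT level. Ours are the bond orders (Wiberg, IAO basis) and the IAO charges, at B3LYP-D3(BJ)/def2-SVP on the set's geometries.

Geometry at the saddle point comes up front in these notes, taking the hydrogen's old bond as the opener. The optimised structure has H5-C5 at 1.69 Å at the transition state. On that distance: the forecast of 1.35 Å for H5-C5 was 0.34 Å too short. The hydrogen's new partner is C8, and the same structure shows C8-H5 at 1.19 Å. Then the carbon skeleton, where I find C4-C9 at 2.10 Å. The forecast of 2.20 Å for C4-C9 was 0.10 Å too long, which counts as a hit. The ring-closing contact is C1-C4 at 2.24 Å.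

Next question: how far has each bond come, judged by bond order? For the hydrogen pair, H5-C5 has made 78% of its change in bond order, and C8-H5 has made 73% of its change in bond order. For the carbon pair, C4-C9 has made 47% of its change in bond order, and C1-C4 has made 27% of its change in bond order. Side by side for the two new bonds: the bond order of C1-C4 at the transition state, 0.25, is smaller than that of C8-H5, 0.71. For the two old ones: the bond order of H5-C5 at the transition state, 0.20, is smaller than that of C4-C9, 0.53. The two bonds that only change order are worth writing down too: C5-C9 with a bond order of 1.36 at the transition state and C1-C8 with a bond order of 1.18. Over the whole set, the four forming and breaking bonds have made 56% of their change in bond order on average. As to where the saddle point sits between the two sides, the blind forecast that the transition state would be late does not hold: the transition state is central.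

Energies to close. Between the reactant and the two products the calculation gives a reaction energy that comes to 33.2 kcal/mol. For the way back there is a reverse barrier of 58.3 kcal/mol above the separate products. In the forward direction the saddle point means a 91.5 kcal/mol barrier above the reactant. For my calibration file, the blind forecast of 48.0 kcal/mol for the barrier was 43.5 kcal/mol too low.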